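`c1cc([N+:10](=[CH2:6])[CH-:7]/[CH:3]=[CH:9]\[CH3:8])ccn1`

H8-C6 has to be made and H8-C8 has to be broken in this reaction: `c1cc([N+:10](=[CH2:6])[CH-:7]/[CH:3]=[CH:9]\[CH3:8])ccn1>>c1cc([N:10]([CH3:6])/[CH:7]=[CH:3]\[CH:9]=[CH2:8])ccn1`. The step drawn here, read from left to right, is a [1,6] shift of hydrogen from a methyl group, cis to the dipole on the far carbon of the vinyl group, to the methylene end of a vinyl azomethine ylide, giving an N-methyl-1-aminodiene.

On the left stands the ylide, with a formal plus charge on N10 and a formal minus charge on C7. N10 bears three groups there: C6 through a double bond, C7 through a single bond, and a pyridine ring bound through the ring carbon opposite the ring nitrogen. C6 is a methylene carbon with two hydrogens. C7 carries one hydrogen and is joined to C3, C3 is double-bonded to C9, and C9 carries the methyl carbon C8, whose three hydrogens include H8. On the right stands a neutral molecule with no formal charge on N10 or C7. N10-C6 drops to a single bond, and C6 is now a methyl group on N10. C3-C7 rises to a double bond, C9-C3 drops to a single bond, and C8-C9 rises to a double bond. The diene runs from C7 to C8, with N10 on C7 at one end and a methylene end at C8, which has two hydrogens.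

Electronic energies in the gas phase are used throughout; the two levels differ in how the energy is computed, not in the structures: the geometries are those of B3LYP-D3(BJ)/def2-SVP; a reaction energy is the difference between the reactant and the product, each at its lowest located minimum. From M06-2X/def2-TZVP to ωB97M-V/def2-TZVP this step's reaction energy goes from -31.8 kcal/mol to -32.9 kcal/mol; the shift is -1.1 kcal/mol. Among the 127 steps counted for this class, the median shift is -1.7 kcal/mol and eight of ten fall between -2.6 kcal/mol and -1.0 kcal/mol; this step is not among those counted; it lies inside that span. On a further step of the class, take 1.7 kcal/mol off its reaction energy at M06-2X/def2-TZVP to estimate the one at ωB97M-V/def2-TZVP; 0.9 kcal/mol is the margin (how far that span reaches from its median); the margin is on the shift between the two levels alone, not on how accurate either level is; in this class the margin exceeds half of the median shift (0.9 kcal/mol against 1.7 kcal/mol): eight of ten counted steps shift the same way, by anything from -2.6 kcal/mol to -1.0 kcal/mol, so the rule gives the direction rather than the size. Worked on this step, -31.8 kcal/mol less 1.7 kcal/mol makes -33.5 kcal/mol; the calculation at ωB97M-V/def2-TZVP has -32.9 kcal/mol; the difference, 0.6 kcal/mol, is inside the margin; taken over unchanged, the value at M06-2X/def2-TZVP would lie 1.1 kcal/mol from the one at ωB97M-V/def2-TZVP.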